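Let us begin at the reactant end of the path, where none of the bonds has started to change, and look at what you have on the board. Here is the reaction as drawn: `FC(F)(F)c1cccc([N:1]=[N+:2]=[N-:6])c1.CC(=O)[C:7]#[CH:8]>>CC(=O)[c:7]1[n:1](-c2cccc(C(F)(F)F)c2)[n:2][n:6][cH:8]1`. The step drawn here, read from left to right, is a 1,3-dipolar cycloaddition of an azide to an alkyne.

Read the azide with me. Three nitrogens stand in a chain. N1 carries the benzene ring, N2 in the middle carries the formal positive charge, and N6 at the end carries the formal negative charge. The benzene ring also bears a trifluoromethyl group, meta to the azide. Now take the other partner, where you see C7 and C8 joined by a triple bond. C7 carries the acetyl group, and C8 carries a hydrogen.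

Two bonds form in this step, N1-C7 and N6-C8. See what that does to the connectivity: the nitrogen with the benzene ring ends up beside the carbon with the acetyl group, and the carbon with the hydrogen ends up beside the terminal nitrogen. The drawn product has a five-membered ring made of three nitrogens and two carbons. In that drawing you will find N2-N6 and C7-C8 as ring bonds, and N1 still holds the benzene ring.

Keep two conventions in mind as we walk the path. The charges are IAO charges and the bond orders are of Wiberg's kind, in the IAO basis. The setting, unless another is named: electronic energy, B3LYP-D3(BJ)/def2-SVP, the gas phase, with a barrier measured from the complex of the two partners.

Now fix your eye on N1 with C7 and on N6 with C8. Where do these atoms stand near the start of the stretch? At 4% of the stretch of the path in which the bonds change, the electronic energy at B3LYP-D3(BJ)/def2-SVP in the gas phase is 13.0 kcal/mol above the complex of the two partners, with N1-C7 at 2.51 Å (bond order 0.06), N6-C8 at 2.39 Å (0.10).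

Where does the transition state lie? The transition state comes at 30% of the stretch of the path in which the bonds change. And how high is it? The calculation gives a barrier of 19.8 kcal/mol above the complex of the two partners, in electronic energy at B3LYP-D3(BJ)/def2-SVP in the gas phase, and right beside it stands a barrier of 23.5 kcal/mol above the complex of the two partners, in electronic energy at ωB97M-V/def2-TZVP//B3LYP-D3(BJ)/def2-SVP in the gas phase.

How far have the two forming bonds come at that point? The two forming bonds have made 23% of their change in bond order at the transition state, on average: by that measure (under 40% early, over 60% late) it is early; where it lies on the way, in per cent of the stretch, is another measure. The path runs in one stage.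

Now take the same atoms near the close of the stretch. Where do N1-C7 and N6-C8 stand there? At 98% of the stretch of the path in which the bonds change, the electronic energy at B3LYP-D3(BJ)/def2-SVP in the gas phase is 45.5 kcal/mol below the complex of the two partners, with N1-C7 at 1.44 Å (bond order 1.15), N6-C8 at 1.38 Å (1.28). At 98% of that stretch the path is not yet at its end: the energy there lies 18.8 kcal/mol above the minimum at the product end of the path. The calculation gives a -64.3 kcal/mol reaction energy between the minima at the two ends of the path, in electronic energy at B3LYP-D3(BJ)/def2-SVP in the gas phase.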